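Read from the left side of `C[SiH:4](C)[O:2]/[CH:3]=[CH:6]\[CH:8]=[N:1]\C(F)F>>C[SiH:4](C)[N:1](C(F)F)/[CH:8]=[CH:6]\[CH:3]=[O:2]`, the reacting silicon, Si4, carries two methyl groups and a hydrogen and is bonded to O2, and O2 is in turn bonded to the alkene carbon C3. At the other end of the chain stands N1, an imine nitrogen that carries a difluoromethyl group and is double-bonded to C8. Between these ends, C3 is double-bonded to C6, and C6 is singly bonded to C8.

As drawn, from left to right, this step is a 1,5-shift of a silyl group from oxygen to nitrogen.

The new bond is N1-Si4, and O2-Si4 is lost. Along the chain, C3-O2 rises to a double bond, C6-C3 drops to a single bond, C8-C6 rises to a double bond, and N1-C8 drops to a single bond. In the product, O2 is the oxygen of an aldehyde at C3, and N1 bears Si4, the difluoromethyl group and C8, each through a single bond.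

Both barriers are electronic energies in the gas phase, counted from the reactant at its lowest located minimum, on geometries from B3LYP-D3(BJ)/def2-SVP. The barrier of this step: 6.1 kcal/mol at B3LYP-D3(BJ)/def2-SVP; 7.3 kcal/mol at B3LYP-D3(BJ)/def2-TZVP; the move, +1.2 kcal/mol. The class's own record, 64 steps computed alike: a median move of +1.1 kcal/mol, eight of ten from +0.7 kcal/mol to +3.0 kcal/mol: this step lies inside that span. The class moves by +1.1 kcal/mol in the median, by less than its allowance; on a single step the median may help or not; what carries over to a next step computed alike is the barrier at B3LYP-D3(BJ)/def2-SVP plus the class's median, with an allowance of 1.9 kcal/mol, as an estimate of the barrier at B3LYP-D3(BJ)/def2-TZVP: eight of ten or more of the counted steps lay inside. Taken as it is, this step's barrier at B3LYP-D3(BJ)/def2-SVP misses the one at B3LYP-D3(BJ)/def2-TZVP by 1.2 kcal/mol; adding the median gives 7.2 kcal/mol and leaves 0.1 kcal/mol: within the allowance. This step is itself among the 64 steps counted.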